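Groups on the reacting atoms, straight from the drawing: `COc1ccc([C:9]#[N+:2][CH2-:8])cc1.CC(=O)[C:1]#[CH:5]>>COc1ccc([C:9]2=[N:2][CH2:8][C:1](C(C)=O)=[CH:5]2)cc1`. One partner has a chain of three atoms, C9, N2 and C8. C9 carries the aryl ring, a benzene ring with a methoxy group para to C9, and C9 is triple-bonded to N2. N2 bears the formal plus charge. C8 is a methylene end with two hydrogens and the formal minus charge, joined to N2 by a single bond as drawn.

The other partner is a terminal alkyne. C5 is the end carbon and holds one hydrogen. C1 is the inner carbon and holds the acetyl group, so a carbonyl carbon stands right next to C1. C1 and C5 share a triple bond.

Now the connections. The two ends of the chain meet the two alkyne carbons, and the labels say which end goes where. The aryl-bearing C9 meets the hydrogen-bearing C5, and the methylene end C8 meets the acetyl-bearing C1. So the new bonds are C9-C5 and C8-C1: two bonds form, and none breaks. C1-C5 and C9-N2 each drop to a double bond.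

The product as drawn holds a five-membered ring with one nitrogen and four carbons. Walking round it: C9, N2, C8, C1, C5, and back to C9. The formal charges are gone in the product: N2 and C8 are neutral, and C8 is a ring methylene between N2 and C1. The acetyl group stays on C1, the aryl ring stays on C9, and C5 keeps its hydrogen.

Each number in a solvent rests on single points at the gas-phase geometries, in electronic energy at B3LYP-D3(BJ)/def2-SVP, and is set against the gas phase; the barrier is counted from the complex of the two partners; up to 0.5 kcal/mol counts as about the same. For this step the calculation finds a barrier of 2.7 kcal/mol in the gas phase. For acetonitrile, the conductor-like model lowers the barrier by 1.6 kcal/mol; SMD lowers it by 0.9 kcal/mol. For toluene, the conductor-like model lowers the barrier by 0.8 kcal/mol; SMD lowers it by 0.2 kcal/mol: the second counts as about the same as in the gas phase. In the conductor-like model the barrier comes out 0.8 kcal/mol lower in acetonitrile than in toluene. Charges are IAO charges. The labelled atoms are C9, the carbon bearing the aryl ring; N2, the chain nitrogen; C8, the methylene end; C1, the alkyne carbon bearing the acetyl group; and C5, the alkyne carbon bearing the hydrogen: at them C9-C5 and C8-C1 form, and C1-C5 and C9-N2 each drop to a double bond. At the transition state the labelled atoms bear about as much charge, signs aside, as at the reactant end of the path. Take 100 steps computed alike whose labelled atoms bear about as much charge, signs aside, at the transition state: acetonitrile in the conductor-like model lowers the barrier in 54 of them, leaves it about the same in 33 and raises it in 13; this step is among the 54 with the lower barrier; in SMD acetonitrile lowers this step's barrier.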